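The bond to be broken in `c1coc([C:2]2=[CH:4][CH2:5][S:6][CH:8]=[CH:3]2)c1>>c1coc(/[C:2](=[CH:3]/[CH:8]=[S:6])[CH:4]=[CH2:5])c1` is S6-C5, and every bond to be made is a second bond between atoms already joined.

The step drawn here, read from left to right, is a six-electron ring opening of a 2H-thiopyran, in which the bond from sulfur to the saturated ring carbon breaks, to an open-chain thiocarbonyl compound with a cis middle double bond.

The starting molecule is a six-membered ring of five carbon atoms and one sulfur atom, running C2, C4, C5, S6, C8, C3 and closing back on C2. Its two double bonds are C4-C2 and C3-C8, and the link between them is the single bond C2-C3. C5 is the saturated ring carbon, a methylene group bonded to S6 and C4. S6 carries two carbons, C5 and C8. C3, C4 and C8 each carry one hydrogen. C2 carries the furan ring, attached through the furan carbon next to the ring oxygen.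

As S6-C5 breaks, C4-C2 drops to a single bond and C3-C8 drops to a single bond. C5-C4, C2-C3 and S6-C8 each rise to a double bond. The product is an open chain with two new ends: C5 is a terminal methylene group in a vinyl group on C2, and S6 is a terminal sulfur bonded to C8 alone.

One level throughout, B3LYP-D3(BJ)/def2-SVP, geometries and harmonic frequencies included; 298.15 K, an ideal gas at 1 atm; in this class one molecule passes through the saddle point; each barrier is taken from the reactant at its lowest located minimum. The Gibbs free energy of activation is the electronic barrier plus the changes in zero-point energy and thermal enthalpy, plus the entropy term, which is minus the temperature times the change in entropy. A barrier of 20.7 kcal/mol in free energy stands beside this step's electronic barrier of 21.9 kcal/mol: the correction is -1.2 kcal/mol. Four in five of 290 counted steps of the class show a correction from -2.0 kcal/mol to -1.2 kcal/mol, median -1.6 kcal/mol; this step's correction lies at the upper end of that range. Taking 1.6 kcal/mol off the electronic barrier of each of these steps gave the one in free energy to within 0.4 kcal/mol in at least four cases in five: the margin to keep. Tried on this step: 21.9 kcal/mol with 1.6 kcal/mol taken off comes to 20.3 kcal/mol; the calculation gives 20.7 kcal/mol: 0.4 kcal/mol off, inside the margin. This step's electronic barrier is better taken from ωB97M-V/def2-TZVP, which on the same geometries gives 30.6 kcal/mol.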